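The bonds to be made in `c1(ccc(cc1)NC(/C=C/[C@H]1C[C@H]([C@@H](O)C1)[OH:1])=O)[N+](=O)[O-].C[C:3]([n+:6]1ccc(cc1)N(C)C)=O.[O-:9][C:8](=O)C(C)C>>C[C:3]([O:1][C@@H]1C[C@H](/C=C/C(Nc2ccc(cc2)[N+](=O)[O-])=O)C[C@@H]1O)=O.O=[C:8]([OH:9])C(C)C.[n:6]1ccc(N(C)C)cc1` are O1-C3 and H1-O9, and the bonds to be broken are C3-N6 and O1-H1. The drawing shows an acyl transfer from an acyl pyridinium ion to an alcohol, with a carboxylate taking the proton. The substrate carries a five-membered carbocycle with hydroxyl groups on two adjacent ring carbons and an unsaturated amide chain on another ring carbon. O1 is the oxygen of one of these hydroxyl groups, and H1 is its hydrogen. C3 bears a methyl group and a carbonyl oxygen, and its bond to N6 joins it to a pyridinium ring with a formal positive charge and a dimethylamino group para to N6. O9 is an oxygen of the carboxylate group on C8, and the isobutyrate bears a formal negative charge.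

Two questions stand open. What distances does the transition state have at C3, between O1 and N6? And where does H1 stand between O1 and O9? In the reactants the calculation places C3-N6 at 1.45 Å at the start of the path, next to O1-H1 at 0.99 Å at the path's reactant end. The saddle point has O1-C3 of length 1.90 Å and H1-O9 at 1.17 Å and C3-N6 at 1.54 Å and O1-H1 at 1.23 Å. On the product side come O1-C3 at 1.36 Å at the product end and H1-O9 at 0.97 Å at the product end of the path.

For a second measure of these contacts, bond orders are Wiberg values, taken from GFN2-xTB. How much bonding do they have at the saddle point? At C3 the saddle point has a bond order of 0.35 for O1-C3 at the transition state beside a bond order of 0.80 for C3-N6. At H1 it has a bond order of 0.35 for O1-H1 beside a bond order of 0.47 for H1-O9. The carboxylate group of the isobutyrate carries a bond order of 1.31 for C8-O9.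

Energies and structures come from OrbMol v2 (a neural network potential). The potential was trained to match ωB97M-V with def2-TZVPD. A small network trained on related steps at the potential's target DFT level corrected each electronic energy. For the energies, the scale is gas-phase electronic energy, from the starting minimum; in that minimum the molecules lie together as a single complex. How high is the barrier? This step has a barrier of 11.0 kcal/mol. And where does the step end? The balance of the step is a reaction energy of -11.9 kcal/mol from one end of the path to the other, with the products together as one complex. Only one starting conformer and arrangement of the partners was followed. Zero-point energy is left out of the electronic energies, and a hydrogen moves in this step. The drawing leaves out a hydrogen bond from a hydroxyl hydrogen of the substrate that stays on its atom to a carboxylate oxygen of the isobutyrate (one bond from C8), present at the start and at the saddle point. At the end of this path the pyridine has left the carbon; a shallow tetrahedral adduct on the way is not ruled out at the reference level.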